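`C=CC[N:8]=[N+:3]=[N-:5].COCC[C:1]#[CH:4]>>C=CC[n:8]1[n:3][n:5][c:1](CCOC)[cH:4]1` is the allyl member; `COC[N:8]=[N+:3]=[N-:5].COCC[C:1]#[CH:4]>>COCC[c:1]1[n:5][n:3][n:8](COC)[cH:4]1` is the methoxymethyl member.

The two reactions shown share their class: either one, taken from left to right as drawn, is a 1,3-dipolar cycloaddition of an azide to an alkyne.

One change separates the two structures: the group on N8, allyl in the allyl member, methoxymethyl in the methoxymethyl member. Left-hand side, both members: an organic azide with the atom chain N8, N3, N5, carrying that group on N8, and a terminal alkyne, whose triple bond joins C1 and C4. C4 bears hydrogen, C1 the methoxyethyl chain. Right-hand side: one molecule, a triazole. Its ring is five-membered. Going round it: N8, N3, N5, C1, C4, back to N8. New on the right: N8-C4 forms and N5-C1 forms. No pair of atoms comes apart: N3-N5 and C4-C1 are bonded on both sides, as part of the azide chain and the triple bond on the left, as ring bonds on the right. Now the changed group. On the left it sits directly on N8, an atom that takes a new bond. On the right it sits on that same atom, now a ring nitrogen with C4 and N3 as neighbours. Its methylene carbon is the atom next to N8 in both members; the allyl double bond and the methoxymethyl oxygen lie one atom further off.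

Lower means more negative or less positive, and a lower member is named only where the two differ by more than 1.0 kcal/mol; both reaction energies are defined alike: the difference between the separate, relaxed molecules of the two sides, with the left-hand side subtracted; what is compared throughout is the electronic reaction energy at B3LYP-D3(BJ)/def2-SVP; in the solvent model no structure is relaxed again: reactants and products stand as optimised in the gas phase.

The reaction energies in the gas phase are -76.7 kcal/mol (the allyl member) and -76.0 kcal/mol (the methoxymethyl member); the two differ by 0.7 kcal/mol: too close to call.

In a conductor-like polarizable continuum model of acetonitrile the reaction energy of the allyl member is -78.2 kcal/mol and that of the methoxymethyl member -76.8 kcal/mol: a difference of 1.4 kcal/mol, and the allyl member lies lower.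

The methoxymethyl member's reaction energy less the allyl member's equals the energy of an exchange on paper, in which the methoxymethyl member's reaction runs forwards and the allyl member's backwards.

Putting the conductor-like model of acetonitrile in place of the gas phase shifts the allyl member's reaction energy by -1.5 kcal/mol and the methoxymethyl member's by -0.8 kcal/mol; the difference between the two changes by 0.7 kcal/mol, from +0.7 kcal/mol to +1.4 kcal/mol.

In this class, where 420 pairs of 327 reactions are counted, the median sizes are 1.2 kcal/mol for the shift of a reaction energy and 0.4 kcal/mol for the change of a difference; in eight pairs out of ten the change stays at 1.0 kcal/mol or less; ranking is possible in the gas phase for 264 pairs: in the conductor-like model of acetonitrile the ranking comes out the same in 215, opposite in 1, too close to call in 48; this pair is one of the pairs counted for the class.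

On a further pair from this class, the difference in the conductor-like model of acetonitrile can be put equal to the one in the gas phase, a rule that is off by 1.0 kcal/mol or less eight times out of ten; of the 264 ranked pairs the ranking survives in 215; one reaction energy alone shifts by 1.2 kcal/mol in the median, at least double the 0.4 kcal/mol of a difference; what is measured is the change of medium, not the error of the continuum model.

In this pair the difference changes by 0.7 kcal/mol, within the rule's 1.0 kcal/mol; the call is too close in the gas phase; in the conductor-like model of acetonitrile the lower reaction energy belongs to the allyl member.

How often such an estimate holds was counted on some computed cases of the class; for further cases it may hold less often.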